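Start with what sits on the reacting atoms, as drawn. On the left you have `C=C/[CH:7]=[N+:5](/C)[O-:1]`. What does C7 carry? A vinyl group, one hydrogen and a double bond to N5. N5 bears a methyl group and O1, with a formal positive charge on N5 and a formal negative charge on O1. The other molecule is `CN(C)C(=O)[C:8]#[N:3]`. Here C8 carries the dimethylamide group, attached through its carbonyl carbon, and a triple bond to N3, and N3 ends the chain. On the right stands `C=C[C@@H:7]1[N:5](C)[O:1][C:8](C(=O)N(C)C)=[N:3]1`. The step drawn here, read from left to right, is a 1,3-dipolar cycloaddition of a nitrone to a nitrile.

Which atoms take part? The nitrone brings three of them, C7, N5 and O1, and the nitrile brings two, C8 and N3. And which bonds change between them? Two bonds form: C7-N3 and O1-C8. C7-N5 drops to a single bond. N3-C8, a triple bond in the nitrile, is a double bond in the product. What do you get? A five-membered ring of C7, N5, O1, C8 and N3, with the formal charges on N5 and O1 gone. C7 now bears the vinyl group, its hydrogen, N5 and N3, and it is a stereocentre, drawn with one configuration. C8 bears the dimethylamide group, O1 and N3, and N5 keeps its methyl group. The vinyl double bond and the amide carbonyl are drawn unchanged.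

Barriers from the separated molecules, in electronic energy, in the gas phase, on geometries optimised at B3LYP-D3(BJ)/def2-SVP. From B3LYP-D3(BJ)/def2-SVP to ωB97M-V/def2-TZVP this step's barrier goes from 11.1 kcal/mol to 11.9 kcal/mol: by +0.8 kcal/mol. The 36 steps of its class computed alike show +3.2 kcal/mol in the median for that change, eight of ten between +1.3 kcal/mol and +4.0 kcal/mol: this step lies under the lower end of that span. The barrier at B3LYP-D3(BJ)/def2-SVP with the class's median added came within 1.9 kcal/mol of the barrier at ωB97M-V/def2-TZVP in eight of ten or more of these steps: allow for as much on a next step of the class. For this step the sum did not come within the allowance: 14.3 kcal/mol, 2.4 kcal/mol from its barrier at ωB97M-V/def2-TZVP; taken as it is, the barrier at B3LYP-D3(BJ)/def2-SVP misses that at ωB97M-V/def2-TZVP by 0.8 kcal/mol; this step is one of the 36 steps counted.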